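Start with the groups on the drawing, `CC/[N:8]=[C:4](\C)[N:5](CC#N)[C:7](C)=O>>CC[N:8](/[C:4](C)=[N:5]/CC#N)[C:7](C)=O`. The central carbon C4 of this amidine carries a methyl group and stands between two nitrogens. As drawn, from left to right, this step is a 1,3-shift of an acyl group between the two nitrogens of an amidine. In the reactant, N8 bears an ethyl group and is joined to C4 by the double bond. N5 is joined to C4 by a single bond and carries two further groups: a cyanomethyl group, with the cyano group one methylene away from the nitrogen, and an acetyl group. The carbonyl carbon of that acetyl group is C7, which bears a methyl group and the carbonyl oxygen and is the atom that changes nitrogen. C7-N5 breaks and C7-N8 forms. N5-C4 rises to a double bond, and C4-N8 drops to a single bond. What is new in the product, `CC[N:8]([C:7](C)=O)/[C:4](C)=[N:5]/CC#N`, is an amide nitrogen: N8 now bears the ethyl group, the acetyl group and C4, while N5 bears the cyanomethyl group and the double bond to C4. Both barriers are electronic energies in the gas phase, counted from the reactant at its lowest located minimum, on geometries from B3LYP-D3(BJ)/def2-SVP. From M06-2X/def2-TZVP to ωB97M-V/def2-TZVP this step's barrier goes from 32.6 kcal/mol to 30.8 kcal/mol: by -1.8 kcal/mol. For that change the class's median is -1.8 kcal/mol over 76 steps computed alike; eight of ten lie between -2.2 kcal/mol and -1.3 kcal/mol; this step lies inside that span. For a next step of this class computed alike, add the class's median to its barrier at M06-2X/def2-TZVP and allow 0.5 kcal/mol either way for the barrier at ωB97M-V/def2-TZVP: it held in eight of ten or more of these steps. On this step itself the barrier at M06-2X/def2-TZVP lies 1.8 kcal/mol from the one at ωB97M-V/def2-TZVP; the median added brings it to 30.8 kcal/mol, 0.0 kcal/mol away: within the allowance. The 76 steps counted include this step.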